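Look at the reactant before anything else: `CCC/[CH:8]=[CH:5]/[O:7][CH2:2][CH:1]=[CH2:4]`. An oxygen, O7, links two arms. On one side it carries a vinyl unit, C5 and C8, and C8 bears a propyl chain. On the other side it carries an allyl unit, the methylene C2, then C1, then the terminal methylene C4, and this arm has only hydrogens on it. Now look at the product, `CCC[C@H:8]([CH2:4][CH:1]=[CH2:2])[CH:5]=[O:7]`. What must happen to get there? C8-C4 forms and O7-C2 breaks. C5-O7 rises to a double bond, giving the aldehyde, while C8-C5 drops to a single bond. In the allyl arm, C2-C1 rises to a double bond and C1-C4 drops to a single bond. At the transition state the reacting atoms form a ring of six atoms, and on this path the ring is a boat.

What would you expect from the structures alone? A forecaster who saw no number tried. The forecaster reasoned that uncatalysed shifts of this kind in the gas phase carry a certain typical barrier, and it reasoned that the boat ring should cost something on top of it. On the sequence, the forecaster argued that the carbonyl developing at C5 and O7 drives the reaction and that the bond from oxygen to C2 is the weakest one. It therefore expected O7-C2 to change before C8-C4, and it thought that the propyl chain on C8 would not reverse that tendency. The forecaster pictured a single event with one transition state and without an intermediate, so the path should run in one stage. The forecaster judged that breaking would be advanced and forming would lag, so it expected a central transition state.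

Now walk along the path with me. Two conventions come before the walk. For the energies, barriers are counted from the minimum at the reactant end of the path; unless something else is named they are given in electronic energy, in the gas phase, at B3LYP-D3(BJ)/def2-SVP. For the bonds, the bond orders are of Wiberg's kind, in the IAO basis.

Where do the two ends, C8 and C4, stand at the start of the stretch, and what holds O7 to C2 there? In the calculation, at 3% of the stretch of the path in which the bonds change the electronic energy at B3LYP-D3(BJ)/def2-SVP in the gas phase is 17.4 kcal/mol above the minimum at the reactant end of the path, with C8-C4 at 2.71 Å (bond order 0.03), O7-C2 at 1.51 Å (0.86).

Keep your eye on the same two bonds and move on to the top of the profile. There, at 38% of that stretch the energy is 30.3 kcal/mol, with C8-C4 at 2.44 Å (bond order 0.28), O7-C2 at 1.98 Å (0.39). The blind forecast that the transition state would be central holds: judged by how far the bond changes have come, the transition state is central.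

How high is that top? The path's own level yields a 30.3 kcal/mol barrier in electronic energy above the minimum at the reactant end of the path at B3LYP-D3(BJ)/def2-SVP in the gas phase. A single-point energy on the same geometries returns a 36.4 kcal/mol barrier in electronic energy above the minimum at the reactant end of the path at ωB97M-V/def2-TZVP//B3LYP-D3(BJ)/def2-SVP in the gas phase. As for the height, the blind forecast of 33.0 kcal/mol for the barrier in electronic energy above the minimum at the reactant end of the path at B3LYP-D3(BJ)/def2-SVP in the gas phase lies 2.7 kcal/mol over the calculated value.

Which of the two bonds moves ahead of the other? Concerning the sequence, the blind forecast that O7-C2 would change before C8-C4 along the path holds: along the path O7-C2 changes before C8-C4.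

And is there any pause along the way? On the shape of the path: the forecast that the path would run in one stage holds: along the path the bonds change in one stage.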